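Let us start where a first glance at the structures starts, with the two nitrogens bridging the ring in this reaction: `COC(=O)[C@@]1(NC(C)=O)C[C@@H:5]2[N:3]=[N:7][C@H:8]1[CH:9]=[N:6]2>>COC(=O)[C@@]1(NC(C)=O)C[CH:5]=[N:6][CH:9]=[CH:8]1.[N:7]#[N:3]`. The forecaster thought at once of the azo bridge departing as dinitrogen while the remaining ring would take on a new pi system. As drawn, from left to right, this step is a retro-Diels-Alder loss of dinitrogen from the bridged adduct of an azine and an alkene or allene.

Let us read the drawing together. On the left we have a bicycle with two bridgeheads, C5 and C8. One bridge between them is N3 and N7, joined by a double bond. A second bridge is C9 and N6, also joined by a double bond. The third bridge holds a methylene, joined to C5, and a quaternary carbon, joined to C8, which bears the ester group and the acetamido group. Two bonds must break, C8-N7 and N3-C5. On the right we have dinitrogen and a six-membered ring with two double bonds. Reading across, C5-N6 and C8-C9 each rise to a double bond, N6-C9 drops to a single bond, and N7-N3 ends as the triple bond of dinitrogen.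

Now we follow the forecaster a little further. The forecaster reasoned that loss of dinitrogen would be strongly downhill. It concluded that the transition state should come early. Both breaking bonds were expected to be stretched only modestly beyond normal single-bond lengths at that point. The forecaster argued that the two bonds should differ. The forecaster reasoned that a developing p orbital on C8 would conjugate with the carbon-nitrogen double bond at C9. It reasoned that C8-N7 should therefore be somewhat further along and that N3-C5 should trail slightly. The forecaster judged that the azo bond would merely tighten toward a triple bond and that little further distortion would be needed. From these considerations the forecaster guessed a barrier with conjugative help counted in.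

That is everything we can draw from the structures, so now we open the calculation. The path runs in one stage. We need common ground before any energy goes on the board: unless something else is named, barriers are counted from the reactant at its lowest located minimum and given in electronic energy, in the gas phase, at ωB97M-V/def2-TZVP//B3LYP-D3(BJ)/def2-SVP.

How high is the saddle point? The calculation gives a barrier that comes to 10.9 kcal/mol above the reactant at its lowest located minimum, in electronic energy at ωB97M-V/def2-TZVP//B3LYP-D3(BJ)/def2-SVP in the gas phase. The blind forecast of 24.0 kcal/mol for the barrier in electronic energy above the reactant at its lowest located minimum at ωB97M-V/def2-TZVP//B3LYP-D3(BJ)/def2-SVP in the gas phase lies 13.1 kcal/mol over the calculated value. Past the saddle point comes a reaction energy that comes to -34.7 kcal/mol between the separate, relaxed molecules of the two sides, in electronic energy at ωB97M-V/def2-TZVP//B3LYP-D3(BJ)/def2-SVP in the gas phase.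

Let us turn to the geometry of the cage and take the bridgehead carrying the quaternary carbon. The optimised path has C8-N7 at 1.52 Å at the reactant end of the path, then C8-N7 at 1.87 Å at the transition state. The forecast of 1.95 Å for C8-N7 is 0.08 Å longer than the calculated value and counts as a hit. At the other bridgehead, the one carrying the methylene, the computed path has N3-C5 at 1.51 Å at the reactant end of the path, then N3-C5 at 1.76 Å at the transition state. The forecast of 1.88 Å for N3-C5 is 0.12 Å longer than the calculated value and counts as a hit. C8-N7 at the transition state, 1.87 Å, is longer than N3-C5, 1.76 Å.

Lengths are one way of looking at these bonds, and we want the electrons as well. We agree on one definition for all that remains: bond orders are Wiberg bond orders in the IAO basis and charges are IAO charges, at B3LYP-D3(BJ)/def2-SVP. The nitrogen bridge shows an N7-N3 bond order of 2.32 at the transition state. Along the ring we read a C8-C9 bond order of 1.24 and a C5-N6 bond order of 1.24. The link between the ring nitrogen and its carbon neighbour shows an N6-C9 bond order of 1.61.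

We look next at the charges on the bridge. N7 has a charge of -0.12 e on N7 at the reactant end of the path, then a charge of -0.08 e on N7 at the transition state. At N3 the computed values are a charge of -0.10 e on N3 at the reactant end of the path and a charge of -0.06 e on N3 at the transition state.

Now we come back to the two bonds that break. In bond order, the bond order of N3-C5 at the transition state, 0.62, is larger than that of C8-N7, 0.56. On the scale of the whole path, C8-N7 stands at 40% of its change in bond order at the transition state, and N3-C5 stands at 34% of its change in bond order. The two breaking bonds have made 37% of their change in bond order on average. The blind forecast that the transition state would be early holds: the transition state is early.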